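The groups around the reacting atoms can be read straight from the drawn reaction, `c12ccn(S(=O)(=O)c3cc(Oc4c(cc(cc4Cl)-n4c(=O)[nH]c(=O)cn4)Cl)cc[c:1]3[O-:7])c2cccc1.[Cl:6][CH2:3]C(=O)NC>>C(NC)([CH2:3][O:7][c:1]1c(cc(Oc2c(Cl)cc(cc2Cl)-n2ncc([nH]c2=O)=O)cc1)S(n1ccc2c1cccc2)(=O)=O)=O.[Cl-:6]`. In the substrate, O7 carries the formal negative charge and sits on the ring carbon C1. The ring carbon next to C1 bears a sulfonyl group. In the chloroacetamide, C3 is a methylene carbon joined to Cl6 and to the amide carbonyl carbon. As drawn, O7-C3 forms and C3-Cl6 breaks.

The change drawn is an SN2 attack on an alkyl halide by an aryloxide.

The forecaster thought such an ion-molecule substitution should be intrinsically easy. It reasoned that the ring and the ortho sulfonyl group would stabilise the charge on O7 and make a weak nucleophile. The forecaster expected the amide carbonyl to activate C3 in the other direction. It reasoned that the electronic saddle point should lie a little above the separated reactants. The forecaster argued that joining two molecules into one ordered structure would then add a free-energy cost. For the geometry, the forecaster expected a roughly central transition state with the weak nucleophile tilting it slightly late. It also expected C3-Cl6 to be stretched and O7-C3 to be well beyond a finished ether bond.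

Two yardsticks frame the geometry, C3-Cl6 measuring 1.80 Å at the path's reactant end and O7-C3 measuring 1.43 Å in the path's last minimum. How long are the two bonds at the saddle point? The computed structure has lengths of 1.87 Å for O7-C3 and 2.40 Å for C3-Cl6 at the transition state. The guess of 2.00 Å for O7-C3 turned out 0.13 Å too long. On the breaking bond, the forecast of 2.18 Å for C3-Cl6 turned out 0.22 Å too short. The geometry at C3 has O7-C3-Cl6 at 172° in the transition state.

The next question concerns the bonding itself. GFN2-xTB yielded both the charges and the Wiberg bond orders. The saddle point carries an O7-C3 bond order of 0.46 in the transition state and a C3-Cl6 bond order of 0.33. The ring side of O7 shows a C1-O7 bond order of 1.25. Which partner supplies the electrons? The substrate has given up charge at the transition state, and the chloroacetamide has taken up charge at the saddle point.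

The energies come next. The energies and structures rest on OrbMol v2, a neural network potential. For these numbers, barriers count from the isolated molecules, as gas-phase free energy (298 K and 1 atm, Grimme's treatment of low modes), where nothing else is named. The step faces a 22.3 kcal/mol barrier. The blind forecast of 14.0 kcal/mol for the barrier proved 8.3 kcal/mol too low. For the step as a whole, the calculation yields a reaction energy that comes to 11.3 kcal/mol between the separated, relaxed molecules of both sides. A single initial conformer lies behind the barrier. The potential stands in for ωB97M-V with def2-TZVPD. The uphill reaction energy belongs to the gas phase, where nothing solvates the small halide ion; in a polar solvent such an alkylation as a rule runs downhill.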